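On seeing the two structures, the forecaster thought of a four-membered ring closed thermally from two pi bonds, and it reasoned that such a closure should be electronically unfavourable. The reaction in question is `C[CH:6]=[CH2:3].O[C:8]#[N:5]>>C[CH:6]1[C:8](O)=[N:5][CH2:3]1`. As drawn, the carbon-carbon double bond of `[CH2:3]=[CH:6]C` meets the carbon-nitrogen triple bond of `[N:5]#[C:8]O`, and the product `C[CH:6]1[CH2:3][N:5]=[C:8]1O` is a ring of four atoms in which C8 still bears the hydroxyl group and C6 still bears the methyl group. C6-C8 forms and C3-N5 forms. C6-C3 drops to a single bond, and the triple bond C8-N5 is drawn as a double bond in the product.

The forecaster reasoned that the two perpendicular pi systems of the triple bond would give some relief. It expected the building of the small ring and the loss of a strong triple bond to cost a great deal of energy all the same. The forecaster thought that the hydroxyl group would push electron density toward the triple bond, and it thought that the methyl group would enrich the alkene somewhat. Polarity was therefore expected to help the barrier only a little.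

On geometry, the forecaster argued that the carbon-carbon contact should develop first, and it pictured the nitrogen lone pair as repelling the incoming alkene terminus. The carbon-nitrogen contact was accordingly expected to stay the longer of the two at the saddle point. The forecaster judged that a ring only partly closed, with pi bonds only partly spent, would place the transition state centrally between the two ends of the path.

To fix names for what comes next, partner A is `[CH2:3]=[CH:6]C`, which bears C3 and C6, and partner B is `[N:5]#[C:8]O`, which bears N5 and C8. At the optimised saddle point the reacting atoms form a ring of four atoms, and the structure carries a single imaginary frequency of 347i cm-1. The carbon-carbon contact comes out as C6-C8 at 1.64 Å at the transition state, to be set beside C6-C8 at 1.50 Å at the product end of the path. The blind forecast of 2.05 Å for C6-C8 at the transition state came out 0.41 Å too long. Across the ring, the optimised structure has C3-N5 at 2.29 Å, against C3-N5 at 1.50 Å at the product end of the path. For this second distance, the blind forecast of 2.35 Å for C3-N5 at the transition state came out 0.06 Å too long, which counts as a hit.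

How far each bond has come is a question of bond order, and here by bond order is meant the Wiberg bond order in the IAO basis, by charge the IAO charge, at B3LYP-D3(BJ)/def2-SVP. In the calculation, C6-C8 stands at 67% of its change in bond order at the transition state, while C3-N5 stands at 23% of its change in bond order. The two remaining bonds of the ring appear as C6-C3 with a bond order of 1.14 and C8-N5 with a bond order of 1.77. In addition, on average the two forming bonds stand at 45% of their change in bond order. Regarding the place of the saddle point on the path, the blind forecast that the transition state would be central holds: the saddle point is central.

The flow of charge between the two molecules can also be stated: partner A has given up 0.33 e of charge at the transition state. The frontier orbitals give the corresponding comparison, in that the gap from the HOMO of partner B to the LUMO of partner A at B3LYP-D3(BJ)/def2-SVP, 8.9 eV, is larger than the gap from the HOMO of partner A to the LUMO of partner B at B3LYP-D3(BJ)/def2-SVP, 6.8 eV.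

What remains is the height of the barrier. As a convention, barriers are counted from the separated molecules; unless something else is named they are given in electronic energy, in the gas phase, at M06-2X/def2-TZVP//B3LYP-D3(BJ)/def2-SVP. A division of the energy at the saddle point is available. The bending and stretching of the two molecules is unevenly shared: the electronic distortion energy of partner B at B3LYP-D3(BJ)/def2-SVP in the gas phase, 37.8 kcal/mol, is larger than that of partner A, 11.7 kcal/mol. Set against these costs is an electronic interaction energy of -5.8 kcal/mol between the two distorted partners at the transition state at B3LYP-D3(BJ)/def2-SVP in the gas phase. Two further functionals bear on the barrier itself. One result is a barrier in electronic energy above the separated molecules at B3LYP-D3(BJ)/def2-SVP in the gas phase that comes to 43.6 kcal/mol. Another is a barrier in electronic energy above the separated molecules at ωB97M-V/def2-TZVP//B3LYP-D3(BJ)/def2-SVP in the gas phase that comes to 42.9 kcal/mol. The reference value of this discussion is a barrier in electronic energy above the separated molecules at M06-2X/def2-TZVP//B3LYP-D3(BJ)/def2-SVP in the gas phase that comes to 44.3 kcal/mol. The blind forecast of 44.0 kcal/mol for the barrier in electronic energy above the separated molecules at M06-2X/def2-TZVP//B3LYP-D3(BJ)/def2-SVP in the gas phase came out 0.3 kcal/mol too low, which counts as a hit.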